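`C[C@@H:7]1[O:9][CH:4]=[C:8]1c1cccnc1`

A methyl group on C7 and a pyridine ring on C8 are the substituents next to the reacting atoms in `C[C@@H:7]1[O:9][CH:4]=[C:8]1c1cccnc1>>C/[CH:7]=[C:8](\c1cccnc1)[CH:4]=[O:9]`. As drawn, from left to right, this step is a four-electron ring opening of a 2H-oxete. The reactant `C[C@@H:7]1[O:9][CH:4]=[C:8]1c1cccnc1` holds a four-membered ring made up of C7, O9, C4 and C8. C7 is the saturated ring carbon: it bears the methyl group and one hydrogen, it is bonded to O9 and C8, and it is the one stereocentre of the molecule. C4 and C8 share the double bond of the ring. C4 bears one hydrogen and is bonded to O9, the one oxygen of the molecule, which gives the ring an enol ether linkage. C8 bears no hydrogen; its substituent is the pyridine ring, attached through the ring carbon two bonds away from the pyridine nitrogen. That nitrogen lies outside the set of atoms whose bonds change. All four bonds that change belong to the four-membered ring. C7-O9 breaks, and the ring opens to a chain in which O9, C4, C8 and C7 stay linked in that sequence. In the product `C/[CH:7]=[C:8](/[CH:4]=[O:9])c1cccnc1`, O9-C4 rises to a double bond and C4 becomes an aldehyde carbon that keeps its hydrogen. C4-C8 drops to a single bond, and C8-C7 rises to a double bond. This alkene carries the methyl group on C7 and the pyridine ring and the aldehyde group on C8. As drawn, the methyl group and the pyridine ring stand on the same side of that double bond, and the stereocentre at C7 is gone. Electronic energies in the gas phase, barriers from the reactant at its lowest located minimum; both levels on geometries from B3LYP-D3(BJ)/def2-SVP. At M06-2X/def2-TZVP this step's barrier is 29.0 kcal/mol, at ωB97M-V/def2-TZVP 26.5 kcal/mol: a move by -2.5 kcal/mol. For that change the class's median is -2.7 kcal/mol over 206 steps computed alike; eight of ten lie between -3.1 kcal/mol and -2.3 kcal/mol; this step lies inside that span. A next step of this class computed alike: its barrier at M06-2X/def2-TZVP plus the class's median, give or take 0.4 kcal/mol, is what to expect at ωB97M-V/def2-TZVP: it held in eight of ten or more of these steps. Held against this step: the sum, 26.3 kcal/mol, lies 0.2 kcal/mol from the barrier at ωB97M-V/def2-TZVP, 26.5 kcal/mol: inside the allowance.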